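Let us begin with what the forecaster could see: the structures, the bonds that change, the level and the medium. It could see no number of the calculation, and it had only the drawing to reason from.

On the board goes the reaction as drawn: `n1(C)[c:6]([Cl:2])c(c(n1)C)CNC[C@@H]1CN2CCN(c3nc4nc(nn4c(n3)N)-c3ccco3)C[C@@H]2CC1.[n-:1]1cccn1>>N12[C@@H](CC[C@H](CNCc3c(nn([c:6]3-[n:1]3nccc3)C)C)C1)CN(c1nc3n(nc(n3)-c3occc3)c(N)n1)CC2.[Cl-:2]`.

In kind, the step is an attack of an anion at an aromatic carbon that carries a halogen.

We read the drawing first. The substrate carries Cl2 on C6, and the pyrazolide carries its negative charge on N1. C6 is bonded to a methylated ring nitrogen and to a ring carbon that bears an aminomethyl chain. C6-N1 forms and C6-Cl2 breaks.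

Now we follow the forecaster's reasoning. The forecaster judged this ring a poor electrophile. It reasoned that the methylated nitrogen would donate its lone pair into the ring. It argued that no nitro, cyano or carbonyl group was there to take up the negative charge. The pyrazolide should also be a tame nucleophile, because its charge is spread over two nitrogens. In the gas phase the two partners should be well bound to each other, and that binding would have to be given up to reach the attack geometry at C6. The forecaster expected this loss to raise the barrier. Chloride should be a good leaving group, and the forecaster expected a release of energy that would keep the barrier from being extreme.

The forecaster then turned to the geometry. It reasoned that charge would have to pass to chloride as the new bond formed. It expected C6-N1 to be fairly advanced and longer than a finished bond. It expected C6-Cl2 to be clearly stretched from its length in the reactant.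

Now we bring in the calculation.

The origin of coordinates and energies is a neural network potential, OrbMol v2.

Barriers count from the partners' complex, in gas-phase electronic energy.

The height of this step comes first, and the calculation arrives at a barrier that comes to 26.9 kcal/mol. The barrier is counted from a single conformer and arrangement of the partners, and a lower one is not ruled out.

The blind guess of 30.0 kcal/mol for the barrier proved 3.1 kcal/mol too high.

For the step as a whole, we write down a reaction energy that comes to -42.2 kcal/mol between the minima at either end, the products staying together as one complex.

Next we look at the two changing bonds.

GFN2-xTB supplied charges and Wiberg bond orders.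

The computed saddle point has a C6-N1 length of 1.83 Å in the transition state, together with a bond order of 0.49 for C6-N1.

The forecast of 1.80 Å for C6-N1 turned out 0.03 Å too short.

Beside that we write C6-N1 measuring 1.40 Å at the product end.

Turning to the chlorine, the board gets C6-Cl2 measuring 1.71 Å at the path's reactant end.

The saddle point then shows C6-Cl2 measuring 1.82 Å at the saddle point, with a bond order of 0.86 for C6-Cl2.

The guess of 2.20 Å for C6-Cl2 turned out 0.38 Å too long. The potential imitates ωB97M-V in def2-TZVPD. To match DFT on similar steps, the energy of the saddle point was lowered by three tenths of a kcal/mol.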